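What are the two ways in which an azomethine imine and ethoxyacetylene can join, and what does the calculation find for each?

In `CCC(=O)[N-:8][N+:7](C)=[CH2:5]` the methylene carbon C5 is double-bonded to N7, which carries a methyl group and the formal positive charge. Next to N7 stands N8, with the formal negative charge and a propanoyl group. In `CCO[C:4]#[CH:3]` the ethoxy group sits on C4, and C3 is the terminal carbon with its hydrogen. The ends of the first molecule are C5 and N8, and the ends of the second are C3 and C4, so they can meet in two orientations.

Two bonds form on each path. One path is named substituted carbon at nitrogen: C5-C3 forms and N8-C4 forms, as drawn in `CCC(=O)[N-:8][N+:7](C)=[CH2:5].CCO[C:4]#[CH:3]>>CCO[C:4]1=[CH:3][CH2:5][N:7](C)[N:8]1C(=O)CC`. The other is named substituted carbon at carbon: C5-C4 forms and N8-C3 forms, as drawn in `CCC(=O)[N-:8][N+:7](C)=[CH2:5].CCO[C:4]#[CH:3]>>CCO[C:4]1=[CH:3][N:8](C(=O)CC)[N:7](C)[CH2:5]1`. On both, C5-N7 drops to a single bond and C3-C4 drops from a triple to a double bond. Both drawn products hold a five-membered ring. In `CCO[C:4]1=[CH:3][CH2:5][N:7](C)[N:8]1C(=O)CC` the ethoxy-bearing C4 is bonded to the acylated N8. In `CCO[C:4]1=[CH:3][N:8](C(=O)CC)[N:7](C)[CH2:5]1` it is bonded to the methylene C5, and N8 has C3 as its neighbour.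

The forecaster reasoned that the acyl group on N8 would withdraw electron density from the dipole and lower its empty orbital. The filled orbital of the alkyne should pair with that empty orbital, which was expected to have its largest coefficient on C5. The ethoxy group should donate into the triple bond and put the largest filled-orbital coefficient on C3, while C4 would best carry positive character. The forecaster judged that joining C3 to C5 would be the electronically matched combination, with N8 bonding to C4 late. The other orientation should put the electrophilic C5 on the alkyne carbon least willing to donate. The forecaster thought that the acylated nitrogen would then have to bond to the less polarizable C3. The forecaster expected that electronic matching would dominate and that the substituted carbon at nitrogen path would have the lower barrier. It also guessed a size for the gap between the two barriers.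

Here the level is ωB97M-V/def2-TZVP//B3LYP-D3(BJ)/def2-SVP in the gas phase, energies are told in electronic energy and a barrier is measured from the separated molecules, save where something else is named. The blind forecast that the substituted carbon at nitrogen path would have the lower barrier holds: the barrier in electronic energy above the separated molecules at ωB97M-V/def2-TZVP//B3LYP-D3(BJ)/def2-SVP in the gas phase on the substituted carbon at nitrogen path, 7.2 kcal/mol, is lower than that on the substituted carbon at carbon path, 13.4 kcal/mol. On the size of the gap, the blind forecast of 4.0 kcal/mol for the gap by which the substituted carbon at nitrogen path would lie below the other, both barriers taken in electronic energy above the separated molecules at ωB97M-V/def2-TZVP//B3LYP-D3(BJ)/def2-SVP in the gas phase, came out 2.2 kcal/mol too small.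

Next come the transition states, where the forming bonds are the ones to inspect. The bond orders are of Wiberg's kind, in the IAO basis, at B3LYP-D3(BJ)/def2-SVP. The calculation locates a saddle point with lengths of 2.12 Å for C5-C3 and 2.66 Å for N8-C4 at the transition state of the substituted carbon at nitrogen path. C5-C3 has made 35% of its change in bond order, and N8-C4 has made 13% of its change in bond order. At the transition state of the substituted carbon at nitrogen path, N8-C4 is less advanced than C5-C3.

The rival saddle point has lengths of 2.20 Å for C5-C4 and 2.40 Å for N8-C3 at the transition state of the substituted carbon at carbon path. C5-C4 has made 29% of its change in bond order, and N8-C3 has made 19% of its change in bond order. As for the place of these saddle points on the way from reactants to products, the transition state is early in both paths.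

With both structures in view, the barrier in electronic energy above the separated molecules at ωB97M-V/def2-TZVP//B3LYP-D3(BJ)/def2-SVP in the gas phase of the substituted carbon at nitrogen path lies 6.2 kcal/mol below that of the substituted carbon at carbon path. The substituted carbon at nitrogen path is favoured over the substituted carbon at carbon path, of the paths computed.

Now the two products, which come from the same pair of molecules. The reaction energy in electronic energy between the separate, relaxed molecules of the two sides at ωB97M-V/def2-TZVP//B3LYP-D3(BJ)/def2-SVP in the gas phase on the substituted carbon at carbon path, -70.9 kcal/mol, and that on the substituted carbon at nitrogen path, -70.6 kcal/mol, are about the same.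

Finally, the barrier in electronic energy above the separated molecules at B3LYP-D3(BJ)/def2-SVP in the gas phase on the substituted carbon at nitrogen path, 1.7 kcal/mol, is lower than that on the substituted carbon at carbon path, 8.6 kcal/mol.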